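`Cl[c:3]1[c:1](-[n:5]2[c:4]([CH2:6]Cl)c(CCC)n[n:7]2)[c:8]([Cl:2])cc(c1)C(F)(F)F`
`[cH:12]1[c:10]([c:9]([Cl:15])ccc1Cl)-[c:13]1[n:11](Cc2cnccc2)nn[n:14]1`

The bond N5-C1 is the axis of `Cl[c:3]1[c:1](-[n:5]2[c:4]([CH2:6]Cl)c(CCC)n[n:7]2)[c:8]([Cl:2])cc(c1)C(F)(F)F`, compound P, and the bond C10-C13 is the axis of `[cH:12]1[c:10]([c:9]([Cl:15])ccc1Cl)-[c:13]1[n:11](Cc2cnccc2)nn[n:14]1`, compound Q. In each the step is a biaryl-type turn through the plane. Both axes join a benzene ring to an aromatic five-membered ring rich in nitrogen, and in both the benzene ring meets the axis through a carbon. The two differ at the other end: compound P has a triazole whose ring nitrogen N5 carries the axis, whereas compound Q has a tetrazole whose ring carbon C13 carries it. The neural network potential OrbMol v2 yielded both geometries and energies. The remaining groups lie away from the axis. In compound P the triazole bears a propyl chain on the carbon beside C4, and the benzene ring bears a trifluoromethyl group on the carbon opposite C1. In compound Q the benzene ring holds a second chlorine on the carbon next to C12, and the methylene group on N11 leads on to a pyridine ring. Each path runs from a starting form through one saddle point to an end form drawn like the start, and only the angle about the axis changes along it. Of the four atoms beside the axis of compound P, N7 is bare, C4 bears a methylene carbon, C8 bears a chlorine and C3 bears a chlorine. At the transition state C4 of compound P faces C8 and N7 faces C3. The angle between the two ring planes of compound P goes from about 80° at the start to 5° in the transition state and to about 80° at the end. At the transition state, where C4 of compound P meets C8, H6···Cl2 is down to 2.38 Å. Barriers count from the starting form, in gas-phase electronic energy. The turn requires a climb of 30.6 kcal/mol to the saddle point for compound P. Each barrier comes from one starting conformer only. End minus start of compound P is 0.0 kcal/mol, too little to call one the lower. The potential approximates ωB97M-V in def2-TZVPD. The tetrazole compound follows the same course about its own axis. Around C10-C13 of compound Q, C9 bears a chlorine, C12 bears a hydrogen, N11 bears a methylene carbon and N14 is bare. In the flat form of compound Q C9 lines up with N14, and C12 with N11. The twist of one ring against the other of compound Q goes from about 70° at the start to 1° in the transition state and to about 70° at the end. Where C9 of compound Q passes N14, the nearest approach is Cl15···N14 at 2.89 Å. This turn takes a climb of 9.1 kcal/mol to the saddle point for compound Q. Counted from the start, the final form of compound Q is 1.4 kcal/mol higher. Each molecule has a single computed transition state here, and more may exist. Setting the climbs side by side gives a single figure. The barrier of compound P is 21.5 kcal/mol higher than that of compound Q. The comparison sets an axis on a triazole nitrogen against an axis on a tetrazole carbon, each with its own neighbours. These are different molecules, so a gap in barrier need not come from the axis alone.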